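The forecaster could see the structures of the two molecules and of the product, the bonds that change, the level and the medium. It could see no number of the calculation. The step as drawn is `Brc1ccc(-[c:3]2[n:2][n:9][cH:5][n:7][n:6]2)cc1.C[C:10]#[CH:1]>>C[C:10]1=[CH:1][C@@H:5]2[N:9]=[N:2][C@@:3]1(c1ccc(Br)cc1)[N:6]=[N:7]2`. As drawn, from left to right, this step is a Diels-Alder reaction of an azine with an alkyne. Partner A is `Brc1ccc(-[c:3]2[n:2][n:9][cH:5][n:7][n:6]2)cc1`, which bears N2, C3, C5, N6, N7 and N9, and partner B is `[CH:1]#[C:10]C`, which bears C1 and C10.

What can be read off the drawing? Partner A has a six-membered ring of four nitrogens and two carbons. C3 carries the bromophenyl group and C5 a hydrogen. In partner B the methyl group stands on C10 and a hydrogen on C1. Two bonds form, C3-C10 and C5-C1, and the nitrogen pairs N2-N9 and N6-N7 stay joined in the product.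

Which of the two new bonds should be the shorter one at the transition state? The forecaster reasoned that the aryl group on C3 would slightly lower the electron demand of the ring. It expected C5 to be the more electrophilic carbon of partner A. It expected the methyl group on C10 to push electron density toward C1. The forecaster concluded that C5 with C1 would be the best match. C5-C1 should be the shorter forming bond, and C3-C10 should be the longer one.

How high should the barrier be, and what should the transition state look like? The forecaster reasoned that an alkyne would be a poorer partner than an alkene because the triple bond must bend. It judged that partner A and this alkyne would be a relatively favorable combination. It expected the cost of bringing two molecules together to count as well. It guessed a value for the barrier on these grounds of its own. The forecaster concluded that the transition state would be central.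

Now the saddle point itself: how long are the two forming bonds? The optimised structure has a C3-C10 distance of 2.45 Å at the transition state. The forecast of 2.35 Å for C3-C10 was 0.10 Å too short, which counts as a hit. The other forming bond comes in with a C5-C1 distance of 1.99 Å. The forecast of 2.15 Å for C5-C1 was 0.16 Å too long. For comparison there stand a C3-C10 distance of 1.51 Å at the product end of the path and a C5-C1 distance of 1.49 Å.

Where on the path does that put the transition state? By bond order is meant the Wiberg bond order in the IAO basis, by charge the IAO charge, at B3LYP-D3(BJ)/def2-SVP. The two forming bonds carry a bond order of 0.22 for C3-C10 at the transition state and a bond order of 0.42 for C5-C1. C3-C10 has made 22% of its change in bond order, and C5-C1 has made 41% of its change in bond order. On average the two forming bonds stand at 31% of their change in bond order. The blind forecast that the transition state would be central does not hold: the transition state is early. The saddle point has a synchronicity of 0.70 at the transition state. Along the path the bonds change in one stage.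

Which pair of frontier orbitals lies closer? The gap from the HOMO of partner B to the LUMO of partner A at B3LYP-D3(BJ)/def2-SVP, 4.2 eV, is smaller than the gap from the HOMO of partner A to the LUMO of partner B at B3LYP-D3(BJ)/def2-SVP, 7.9 eV. At the saddle point, partner A has taken up 0.13 e of charge at the transition state, and partner B has given up 0.13 e of charge at the transition state.

What does the step cost in energy? Here the level is ωB97M-V/def2-TZVP//B3LYP-D3(BJ)/def2-SVP in the gas phase, energies are told in free energy (harmonic, 1 atm) and a barrier is measured from the complex of the two partners, save where something else is named. The electronic distortion energy of partner A at B3LYP-D3(BJ)/def2-SVP in the gas phase, 18.2 kcal/mol, is larger than that of partner B, 11.8 kcal/mol. Against that stands an electronic interaction energy of -16.9 kcal/mol between the two distorted partners at the transition state at B3LYP-D3(BJ)/def2-SVP in the gas phase. The step as a whole comes with a reaction energy of -24.8 kcal/mol between the minima at the two ends of the path, in free energy (harmonic, 1 atm) at ωB97M-V/def2-TZVP//B3LYP-D3(BJ)/def2-SVP in the gas phase.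

The remaining question is the height of the barrier. Keeping the structures of the saddle point and of the minima on both sides as B3LYP-D3(BJ)/def2-SVP gave them, the barrier in free energy (harmonic, 1 atm) above the complex of the two partners in the gas phase is 23.9 kcal/mol at B3LYP-D3(BJ)/def2-SVP, 24.4 kcal/mol at M06-2X/6-31G(d), 20.3 kcal/mol at PBE0-D3(BJ)/def2-SVP, 28.1 kcal/mol at ωB97X-D/def2-TZVP and 26.9 kcal/mol at ωB97M-V/def2-TZVP. The blind forecast of 25.0 kcal/mol for the barrier in free energy (harmonic, 1 atm) above the complex of the two partners at ωB97M-V/def2-TZVP//B3LYP-D3(BJ)/def2-SVP in the gas phase was 1.9 kcal/mol too low, which counts as a hit.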